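Reading `c1ccc([CH:9]=[N+:5]=[N-:2])cc1.C/[CH:7]=[CH:4]\C=O>>C[C@@H:7]1[N:2]=[N:5][C@H:9](c2ccccc2)[C@@H:4]1C=O` atom by atom: C9 carries a phenyl ring and one hydrogen and is bonded to N5, with N2 at the end of the chain. C4 carries the aldehyde group, C7 carries the methyl group, and C4-C7 is the double bond of the alkene. C9-C4 and N2-C7 form, which closes a ring of five atoms: C9, C4, C7, N2 and N5. C9-N5 drops to a single bond, and so does C4-C7.

The step drawn here, read from left to right, is a 1,3-dipolar cycloaddition of a diazo compound to an alkene.

From these structures the forecaster reasoned that the aldehyde group should lower the barrier by pulling electron density out of the alkene. It reasoned that the phenyl group should push the barrier up somewhat, since conjugation should stabilise the diazo compound. The forecaster argued that trading pi bonds for new single bonds and gaining a ring should release much energy. It thought that lost conjugation in the diazo component and eclipsing in the new ring would give part of that back.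

For the numbers, energies are given in electronic energy at ωB97M-V/def2-TZVP//B3LYP-D3(BJ)/def2-SVP in the gas phase and a barrier is counted from the separated molecules, unless something else is named. Barrier first: the calculation gives a 12.6 kcal/mol barrier at ωB97M-V/def2-TZVP//B3LYP-D3(BJ)/def2-SVP in the gas phase, in electronic energy, above the separated molecules. The blind forecast of 13.5 kcal/mol for the barrier in electronic energy above the separated molecules at ωB97M-V/def2-TZVP//B3LYP-D3(BJ)/def2-SVP in the gas phase came out 0.9 kcal/mol too high, which counts as a hit.

Now the same saddle point in other kinds of energy. With zero-point energy included, the step has a 14.0 kcal/mol barrier at ωB97M-V/def2-TZVP//B3LYP-D3(BJ)/def2-SVP in the gas phase, in electronic energy with zero-point energy, above the separated molecules. Enthalpy comes next, with a 13.4 kcal/mol barrier at ωB97M-V/def2-TZVP//B3LYP-D3(BJ)/def2-SVP in the gas phase, in enthalpy, above the separated molecules. The free energy brings a 27.0 kcal/mol barrier at ωB97M-V/def2-TZVP//B3LYP-D3(BJ)/def2-SVP in the gas phase, in free energy (harmonic, 1 atm), above the separated molecules. With the low modes treated apart, the figure is a 27.9 kcal/mol barrier at ωB97M-V/def2-TZVP//B3LYP-D3(BJ)/def2-SVP in the gas phase, in free energy (low modes after Grimme, 1 atm), above the separated molecules.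

The standard state of a free energy for dissolved molecules is the reference concentration at which every species is taken to stand, whatever its real amount in the mixture. Changing the reference gives a 25.1 kcal/mol barrier at ωB97M-V/def2-TZVP//B3LYP-D3(BJ)/def2-SVP in the gas phase, in free energy (harmonic, 1 M), above the separated molecules. The low-mode treatment on that reference gives a 26.0 kcal/mol barrier at ωB97M-V/def2-TZVP//B3LYP-D3(BJ)/def2-SVP in the gas phase, in free energy (low modes after Grimme, 1 M), above the separated molecules.

Next, the geometries stay put and the method changes: on the geometries optimised at B3LYP-D3(BJ)/def2-SVP, the saddle point's and those of the minima on both sides, the barrier in electronic energy above the separated molecules in the gas phase comes to 10.0 kcal/mol at B3LYP-D3(BJ)/def2-SVP, 7.9 kcal/mol at B3LYP-D3(BJ)/6-31G(d), 10.9 kcal/mol at M06-2X/6-31G(d), 15.0 kcal/mol at ωB97X-D/def2-TZVP and 12.6 kcal/mol at ωB97M-V/def2-TZVP. Taking the geometry's own level as the reference, set against B3LYP-D3(BJ)/def2-SVP, B3LYP-D3(BJ)/6-31G(d)//B3LYP-D3(BJ)/def2-SVP lowers the barrier, counted from the separated molecules, by 2.1 kcal/mol; both barriers are in electronic energy in the gas phase. Beside that same reference, set against B3LYP-D3(BJ)/def2-SVP, M06-2X/6-31G(d)//B3LYP-D3(BJ)/def2-SVP moves the barrier, counted from the separated molecules, by 0.9 kcal/mol: the two values count as about the same; both barriers are in electronic energy in the gas phase. For the remaining comparison, set against B3LYP-D3(BJ)/def2-SVP, ωB97X-D/def2-TZVP//B3LYP-D3(BJ)/def2-SVP raises the barrier, counted from the separated molecules, by 5.0 kcal/mol; both barriers are in electronic energy in the gas phase.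

Continuum solvent comes in at the end. For the polar medium, the barrier, counted from the separated molecules, moves by 0.3 kcal/mol on the way from the gas phase into a conductor-like polarizable continuum model of acetonitrile, at B3LYP-D3(BJ)/def2-SVP, in electronic energy: the two values count as about the same, and the barrier, counted from the separated molecules, moves by 0.5 kcal/mol on the way from the gas phase into the SMD (solvation model based on density) continuum model of acetonitrile, at B3LYP-D3(BJ)/def2-SVP, in electronic energy: the two values count as about the same. For the other medium, the barrier, counted from the separated molecules, moves by 0.2 kcal/mol on the way from the gas phase into a conductor-like polarizable continuum model of toluene, at B3LYP-D3(BJ)/def2-SVP, in electronic energy: the two values count as about the same, and the barrier, counted from the separated molecules, moves by 0.0 kcal/mol on the way from the gas phase into the SMD (solvation model based on density) continuum model of toluene, at B3LYP-D3(BJ)/def2-SVP, in electronic energy: the two values count as about the same.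

Where does the step lead? The path ends with a -26.7 kcal/mol reaction energy at ωB97M-V/def2-TZVP//B3LYP-D3(BJ)/def2-SVP in the gas phase, in electronic energy, between the minima at the two ends of the path. The geometry's own level gives a -17.0 kcal/mol reaction energy at B3LYP-D3(BJ)/def2-SVP in the gas phase, in electronic energy, between the minima at the two ends of the path. The two sides show a -33.7 kcal/mol reaction energy at ωB97M-V/def2-TZVP//B3LYP-D3(BJ)/def2-SVP in the gas phase, in electronic energy, between the separate, relaxed molecules of the two sides. The blind forecast of -35.0 kcal/mol for the reaction energy in electronic energy between the separate, relaxed molecules of the two sides at ωB97M-V/def2-TZVP//B3LYP-D3(BJ)/def2-SVP in the gas phase came out 1.3 kcal/mol too low, which counts as a hit.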